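`C1C[N+:2]([O-:7])=[CH:8]C1.C[C:3](C)=[CH:6]OC(F)(F)F`

Two bonds have to be made here, C8-C6 and O7-C3, in the step drawn as `C1C[N+:2]([O-:7])=[CH:8]C1.C[C:3](C)=[CH:6]OC(F)(F)F>>C[C:3]1(C)[O:7][N:2]2CCC[C@@H:8]2[C@H:6]1OC(F)(F)F`. Nothing is drawn as broken outright, but two double bonds give way: C8-N2 drops to a single bond, and C6-C3 drops to a single bond. O7 and N2 are joined on both sides of the arrow.

On the left, one partner is a five-membered ring in which N2 carries a formal plus charge and O7 a formal minus charge, and C8 is the ring carbon double-bonded to N2, with one hydrogen on it. The other partner is an open-chain alkene: C3 carries two methyl groups, and C6 carries one hydrogen and the trifluoromethoxy group. Across the arrow, O7 ends up on C3 and C8 ends up on C6. The new ring holds N2, C8, C6, C3 and O7, five atoms, and it shares C8-N2 with the old ring, so the drawn product is two fused five-membered rings with its formal charges gone. C8 and C6 are stereocentres in that drawing; C3, with its two methyl groups, is not.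

As drawn, from left to right, this step is a 1,3-dipolar cycloaddition of a nitrone to an alkene.

The transition state on this path is exo, and its reacting atoms form a ring of five atoms. On the bonds, the bond orders are of Wiberg's kind, in the IAO basis and the charges are IAO charges. Open at this stage: how high is the barrier, where does the transition state lie, and how far have the forming bonds come there? For the heights, unless something else is named, barriers are counted from the complex of the two partners and given in electronic energy, in the gas phase, at B3LYP-D3(BJ)/def2-SVP.

In the calculation, the atom pairs to watch are C8 with C6 and O7 with C3: at 24% of the stretch of the path in which the bonds change, the electronic energy at B3LYP-D3(BJ)/def2-SVP in the gas phase is 14.8 kcal/mol above the complex of the two partners, with C8-C6 at 2.44 Å (bond order 0.12), O7-C3 at 2.37 Å (0.11).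

How high is the barrier? The calculation puts it at a 20.3 kcal/mol barrier at B3LYP-D3(BJ)/def2-SVP in the gas phase, in electronic energy, above the complex of the two partners; beside it stands a 22.0 kcal/mol barrier at ωB97M-V/def2-TZVP//B3LYP-D3(BJ)/def2-SVP in the gas phase, in electronic energy, above the complex of the two partners.

Where does the transition state lie? The transition state comes at 51% of the stretch of the path in which the bonds change.

How far have the two forming bonds come by then? Early or late is judged here by the bond orders: on average the two forming bonds have come 40% of their way at the transition state (early under 40%, late over 60%), which makes it central; the place on the way, in per cent of the stretch, is a second measure.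

Along the path the bonds change in one stage.

Over the barrier, the pairs to watch are still C8 with C6 and O7 with C3: at 96% of the stretch of the path in which the bonds change, the electronic energy at B3LYP-D3(BJ)/def2-SVP in the gas phase is 5.5 kcal/mol below the complex of the two partners, with C8-C6 at 1.63 Å (bond order 0.91), O7-C3 at 1.61 Å (0.82).

From the point at 96% of that stretch the energy has 10.4 kcal/mol yet to fall to the minimum at the product end of the path. For the whole step the calculation gives a -15.9 kcal/mol reaction energy at B3LYP-D3(BJ)/def2-SVP in the gas phase, in electronic energy, between the minima at the two ends of the path.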